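Let us start with what you can read off the drawing. The reactant `C=[C:2]1[O:3][C:9](C)=[C:4]1N` is a ring of four atoms: C2, O3, C9 and C4. C2 carries a methylene group outside the ring, joined to it by a double bond. C4 carries the amino group, C9 carries the methyl group, and C9 and C4 share the double bond inside the ring. O3 bridges C2 and C9.

What has to happen to reach `C=[C:2]=[C:4](N)[C:9](C)=[O:3]`? C2-O3 breaks. C2-C4 rises to a double bond. C9-C4 drops to a single bond. C9-O3 rises to a double bond. The ring is gone, and you are left with an open chain in which C2 sits between two double bonds and C9 is the carbon of a ketone.

What would one expect from the structures alone? The forecaster pictured an electrocyclic opening of the ring. It reasoned that the compressed angles of the small ring should give a large relief on opening, and it thought the carbon-oxygen bond to be weak and polarised. The forecaster argued that the amino group would help C2 shed the oxygen, and that the oxygen would be rewarded with a carbonyl double bond. It reasoned that the twisting involved should cost little, so the barrier was expected to lie somewhat under that of related ring openings. The forecaster assumed a strong release of energy, so the transition state was expected to come early, with the ring still recognisable. It thought that bond breaking and the shifts of the double bonds should be coupled through one saddle, so the path was expected to run in one stage.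

Now walk along the path. Two conventions are needed. On energies, what follows is electronic energy at B3LYP-D3(BJ)/def2-SVP in the gas phase wherever nothing else is named, with each barrier counted from the minimum at the reactant end of the path. On the bonds, by bond order is meant the Wiberg bond order in the IAO basis, by charge the IAO charge.

Which bond do you keep your eye on? The one between C2 and O3, the only one that breaks. Look at it on the climb: 23% into the stretch of the path in which the bonds change, the electronic energy at B3LYP-D3(BJ)/def2-SVP in the gas phase stands at 13.8 kcal/mol above the minimum at the reactant end of the path; C2-O3 is 1.68 Å long (bond order 0.80).

How high is the top? The path's own summit gives a barrier in electronic energy above the minimum at the reactant end of the path at B3LYP-D3(BJ)/def2-SVP in the gas phase that comes to 23.8 kcal/mol. Beside it stands the single-point value on the same geometry, a barrier in electronic energy above the minimum at the reactant end of the path at ωB97M-V/def2-TZVP//B3LYP-D3(BJ)/def2-SVP in the gas phase that comes to 27.3 kcal/mol. On the height, the blind forecast of 22.0 kcal/mol for the barrier in electronic energy above the minimum at the reactant end of the path at B3LYP-D3(BJ)/def2-SVP in the gas phase came out 1.8 kcal/mol too low, which counts as a hit.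

And where on the path does the top sit? The transition state comes at 54% of the stretch of the path in which the bonds change. The blind forecast that the transition state would be early does not hold: judged by how far the bond changes have come, the transition state is central.

Next, go to the product end and look at the same pair of atoms again, now that the ring has opened: 98% into the stretch of the path in which the bonds change, the electronic energy at B3LYP-D3(BJ)/def2-SVP in the gas phase stands at 5.8 kcal/mol above the minimum at the reactant end of the path; C2-O3 is 2.25 Å long (bond order 0.11).

One question is left: does the path show any break in its course between these points? As to its shape, the blind forecast that the path would run in one stage holds: the path has a single stage.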